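`c1[c:7]([cH:3]ccc1[C@H](c1cc(ccc1)O)N1[C@@H](C)CN(CC=C)[C@H](C)C1)[C:5](=[O:4])[N:6]([CH3:2])[c:1]1[cH:8]cccc1C(F)(F)F`

We begin at C5-N6, the bond that joins the carbonyl carbon to the nitrogen carrying the methyl C2 and the aryl ring attached through C1. Here is the whole molecule on the board: `c1[c:7]([cH:3]ccc1[C@H](c1cc(ccc1)O)N1[C@@H](C)CN(CC=C)[C@H](C)C1)[C:5](=[O:4])[N:6]([CH3:2])[c:1]1[cH:8]cccc1C(F)(F)F`. What happens here is a turn about the carbon-nitrogen bond of an N-aryl amide. Looking around the axis, we find a trifluoromethyl group at an ortho position of the ring on N6, while C7 ties the carbonyl to the other aromatic ring. OrbMol v2 (a neural network potential) gave the coordinates and energies.

The forecaster saw the kind of step, the drawing and a short note on the start, and no number. The forecaster reasoned that the methyl C2 sat beside O4 at the start while the aryl ring lay stacked and twisted against the benzoyl ring, the usual habit of methyl anilides, and that moving the ring beside oxygen would press its pi cloud and fluorinated group against the carbonyl lone pairs while the methyl struck the benzoyl ring. The end state was therefore placed uphill, though only modestly, with the twisted ring relieving much of the strain and the gas phase offering no help to the more polar form. The barrier was traced to the loss of the nitrogen lone pair's donation into the carbonyl. Anilide nitrogens share some of that pair with their ring, the forecaster noted, yet here the ortho group held the ring perpendicular and its electron withdrawal was mistakenly thought to make the ring a poor competitor (withdrawal in fact makes it a better one), so the donation was taken to be largely intact. Ortho crowding at the saddle was judged to add a little, and the conjugated benzoyl ring to take a little away. At the saddle the nitrogen was pictured pyramidalising and C5-N6 stretching toward single-bond length.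

Now we turn to the calculation. Barriers count from the starting form, as gas-phase electronic energy. We write down a 14.3 kcal/mol barrier and 12.6 kcal/mol for the reverse step. A single initial conformer underlies the barrier. The guess of 14.0 kcal/mol for the barrier turned out 0.3 kcal/mol too low. Counted from the start, the final form is 1.7 kcal/mol higher. For the end minus the start the forecast came to 2.0 kcal/mol, 0.3 kcal/mol too high. These energies carry a pedigree, and we note it on the board. OrbMol v2 mimics ωB97M-V with def2-TZVPD.

Now we follow the atoms, taking the groups on N6 first. C2 and C1 trade places: C2 is on the side of O4 before the turn, C1 after the turn. The torsion O4-C5-N6-C2 reads 83° in the transition structure, against about 5° before the turn and about 155° after the turn. The torsion angle O4-C5-N6-C1 is about -150° before the turn, -61° in the transition state and about -10° after the turn. At the transition state C2 and C1 straddle the carbonyl plane and lean toward O4. C5-N6 moves from 1.38 Å through 1.44 Å in the transition structure to 1.38 Å. For the axis at the saddle point the guess, 1.44 Å, equals what was computed. The total of the bond angles around N6 is 355° before the turn, about 350° at the saddle point and 358° after the turn. C5-C7 goes from 1.50 Å through 1.49 Å in the transition structure to 1.50 Å. A turn about C7-C5 comes with the motion, and before the turn the twist about C7-C5 (zero when flat) is about 35°, at the saddle point about 0°, after the turn about 50°. The twist about N6-C1 (zero when flat) reads about 25° in the transition structure, against about 50° before the turn and about 85° after the turn. A last line goes in the margin of our board. Only one of the two ways over the top was computed.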